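The forecaster could see the two drawn structures, the list of bonds that change, and the method to be used. It could see no energy and no geometry from the calculation. The reactant is `C=[C:3]=[N:8][N:1](C)[CH2:5]C` and the product is `C=[C:3](/[N:8]=[N:1]/C)[CH2:5]C`. In the reactant the ethyl group hangs on N1 through its methylene carbon C5, and N1 also carries a methyl group. In the product the same ethyl group hangs on C3. Between the two pictures C5-N1 breaks and C5-C3 forms. As drawn, N1-N8 rises to a double bond and N8-C3 drops to a single bond. The reacting atoms C5, N1, N8 and C3 make a ring of four at the transition state.

The forecaster reasoned that a saturated primary carbon would have to bridge the two termini while bonded strongly to neither. It argued that an alkyl group would bring no lone pair and no pi system to support such a bridged arrangement. The forecaster concluded that the barrier should be the kind it thought typical of an unassisted alkyl shift of this type. On the geometry, the forecaster expected both partial bonds to be stretched. It reasoned that the forming bond should be the longer of the two, since it thought carbon-carbon bonds longer than carbon-nitrogen bonds and pictured the new bond as the less formed one. The forecaster thought the energy released would pull the transition state toward the reactant only mildly, while the bridged shape would force both bonds to be partly made and partly broken. The transition state was expected to be central.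

Now the geometry from the calculation. The saddle point shows C5-C3 at 2.43 Å and C5-N1 at 2.24 Å at the transition state. A word on terms: by bond order is meant the Wiberg bond order in the IAO basis, by charge the IAO charge, at B3LYP-D3(BJ)/def2-SVP on the data set's geometries. The two bonds to the migrating carbon come out as C5-C3 with a bond order of 0.35 at the transition state and C5-N1 with a bond order of 0.40. The nitrogen backbone shows N1-N8 with a bond order of 1.55 and N8-C3 with a bond order of 1.45. On how far each has come: C5-C3 has made 35% of its change in bond order, and C5-N1 has made 61% of its change in bond order. On the average of these: the two forming and breaking bonds have made 48% of their change in bond order on average. The migrating carbon carries a charge of -0.22 e on C5.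

The next question is how high the saddle point stands. For the energies, the level is B3LYP-D3/TZVP in the gas phase and the energies are given in electronic energy, unless something else is named; a barrier is counted from the reactant as the data set optimised it on its own. Bond orders and charges are ours, at B3LYP-D3(BJ)/def2-SVP on the geometries of the RGD1 data set; the energies are that set's own, at B3LYP-D3/TZVP; the set assigned the saddle point to this reaction with a trained classifier, and it reports no path followed from it at a DFT level. The calculation gives a barrier of 76.5 kcal/mol in electronic energy at B3LYP-D3/TZVP in the gas phase (above the reactant as the data set optimised it on its own). Between the two sides the calculation gives a -13.9 kcal/mol reaction energy in electronic energy at B3LYP-D3/TZVP in the gas phase (between the molecules of the two sides, each as the data set optimised it on its own). For the way back it gives a reverse barrier of 90.4 kcal/mol in electronic energy at B3LYP-D3/TZVP in the gas phase (above the product as the data set optimised it on its own).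

That leaves the verdicts, item by item. On the forming bond: the blind forecast of 2.20 Å for C5-C3 at the transition state came out 0.23 Å too short. On the breaking bond: the forecast of 2.05 Å for C5-N1 came out 0.19 Å too short. On the place of the transition state: the blind forecast that the transition state would be central holds: the transition state is central. On the height of the saddle point: the blind forecast of 38.0 kcal/mol for the barrier in electronic energy at B3LYP-D3/TZVP in the gas phase (above the reactant as the data set optimised it on its own) came out 38.5 kcal/mol too low.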